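Start with what the drawing tells you. The step, with its reacting atoms labelled, is `CC(C)/[CH:5]=[S+:9]/[O-:6].C/[CH:8]=[CH:3]/C(F)(F)F>>CC(C)[C@H:5]1[S:9][O:6][C@H:8](C)[C@H:3]1C(F)(F)F`. On the left, C5 carries an isopropyl group and one hydrogen, and a double bond joins it to S9. S9 bears the positive formal charge, and O6, bonded to S9, bears the negative one. In the other partner a double bond joins C8 and C3. C8 carries a methyl group, C3 carries a trifluoromethyl group, and each of the two has one hydrogen.

The step drawn here, read from left to right, is a 1,3-dipolar cycloaddition of a sulfine (a thiocarbonyl oxide) to an alkene.

Now read the right-hand side with me. C5 is bonded to C3, the carbon with the trifluoromethyl group, and O6 is bonded to C8, the carbon with the methyl group. So C5-C3 forms and O6-C8 forms: two new bonds. C5-S9 drops to a single bond. C3-C8 drops to a single bond. The product is a ring of five atoms, with S9 and O6 next to each other and with no formal charges left in the drawing. The path you are about to follow runs through the exo transition state.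

That much you can see for yourself. The drawing leaves you with a few questions, and you will take them one at a time along the path. You need two conventions for that. Barriers are counted from the complex of the two partners; unless something else is named they are given in electronic energy, in the gas phase, at B3LYP-D3(BJ)/def2-SVP, and bond orders are Wiberg bond orders in the IAO basis and charges are IAO charges.

Take the reactant end of the path and put your eye on C5-C3 and O6-C8: in the calculation, 2% into the stretch of the path in which the bonds change, the electronic energy at B3LYP-D3(BJ)/def2-SVP in the gas phase stands at 6.1 kcal/mol above the complex of the two partners; C5-C3 is 2.75 Å long (bond order 0.05), O6-C8 is 2.54 Å long (0.07).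

Where on this path does the transition state lie? The transition state lies at 50% of the stretch of the path in which the bonds change, and judged by how far the bond changes have come, the transition state is early.

How high does it stand? The calculation gives a barrier in electronic energy above the complex of the two partners at B3LYP-D3(BJ)/def2-SVP in the gas phase that comes to 15.4 kcal/mol. Right beside it stands a barrier in electronic energy above the complex of the two partners at ωB97M-V/def2-TZVP//B3LYP-D3(BJ)/def2-SVP in the gas phase that comes to 23.7 kcal/mol.

Now turn to the two new bonds. Do C5-C3 and O6-C8 change together or one after the other? Along the path the bonds change in one stage, and O6-C8 and C5-C3 are about equally far along at the transition state. C5-C3 is half changed at 58% of the stretch of the path in which the bonds change, and O6-C8 is half changed at 58% of that stretch.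

Stay with C5-C3 and O6-C8 and walk on past the transition state: in the calculation, 76% into the stretch of the path in which the bonds change, the electronic energy at B3LYP-D3(BJ)/def2-SVP in the gas phase stands at 4.2 kcal/mol above the complex of the two partners; C5-C3 is 1.99 Å long (bond order 0.74), O6-C8 is 1.75 Å long (0.73).

The point at 76% of that stretch is not the path's end: its energy stands 36.3 kcal/mol above the minimum at the product end of the path. The step as a whole has a reaction energy in electronic energy between the minima at the two ends of the path at B3LYP-D3(BJ)/def2-SVP in the gas phase that comes to -32.1 kcal/mol. Endo and exo go by the alkene's methyl group here, and not by its trifluoromethyl group. A basis as small as def2-SVP describes oxidised sulfur poorly. B3LYP-D3(BJ)/def2-SVP puts this step's reaction energy too low: on the same geometries ωB97M-V/def2-TZVP gives -26.5 kcal/mol.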